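What happens when these two molecules meet, and how high is the barrier of this step?

Let us start with the drawing itself, and with the groups on and next to the labelled atoms: `CC(C)[C:9](C)=[C:7]=O.CC[CH:6]=[O:8]>>CC[C@H:6]1[C@:9](C)(C(C)C)[C:7](=O)[O:8]1`. The step drawn here, read from left to right, is a [2+2] cycloaddition of a ketene with a carbonyl compound to a beta-lactone.

Take the ketene, `C[C:9](=[C:7]=O)C(C)C`. C9 carries two carbon groups, a methyl group and an isopropyl group, and no hydrogen; the branching carbon of the isopropyl group is bonded directly to C9. C9 is double-bonded to C7, and C7 is double-bonded to an oxygen that has no label. C7 bears no further substituent: those two double bonds are all it has.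

The other molecule, `CC[CH:6]=[O:8]`, is an aldehyde with three carbons. C6 carries an ethyl group and one hydrogen, and it is double-bonded to O8, which bears nothing else. Neither molecule has a formal charge.

Now the changes between the labelled atoms. Two bonds form: C9-C6 joins the disubstituted end of the ketene to the aldehyde carbon, and C7-O8 joins the ketene carbon that holds the unlabelled oxygen to the aldehyde oxygen. C9-C7 drops to a single bond, and C6-O8 drops to a single bond. The double bond from C7 to its unlabelled oxygen stands on both sides of the drawing. Every atom of both molecules stays in the product, and nothing leaves.

What is new in `CC[C@@H:6]1[O:8][C:7](=O)[C@@:9]1(C)C(C)C` is a four-membered ring of C6, C9, C7 and O8. C9 now bears four carbon neighbours, C7 is a ring carbonyl carbon bonded to O8, and C6 bears the ethyl group, its hydrogen, O8 and C9. The drawing gives C6 and C9 each a defined configuration.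

Both barriers count from the separated molecules, at B3LYP-D3(BJ)/def2-SVP, with geometries and harmonic frequencies of that level, as ideal gases at 298.15 K and 1 atm each; in this class two molecules meet at the saddle point. Added here are the changes in zero-point energy and thermal enthalpy and the entropy term, which is minus the temperature times the change in entropy. In electronic energy 21.7 kcal/mol, in free energy 36.8 kcal/mol: this reaction's correction comes to +15.1 kcal/mol. The entropy term alone comes to +14.3 kcal/mol: at the saddle point two molecules move as one unit, and free motion has turned into vibration. In the 380 reactions counted for this class the median correction is +14.2 kcal/mol, four in five from +13.6 kcal/mol to +15.1 kcal/mol; here it lies at the upper end of that range. Among these reactions a correction of +14.2 kcal/mol brought the electronic barrier to the one in free energy, within a margin of 0.9 kcal/mol, in at least four cases in five. 21.7 kcal/mol plus 14.2 kcal/mol makes 35.9 kcal/mol; computed: 36.8 kcal/mol; the gap, 0.9 kcal/mol, lies inside the margin.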